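What happens, bond by bond, in the step `[F:5][C:9][F:4].Brc1ccc([C:8]#[C:3]c2ccccc2)cc1>>Brc1ccc([C:8]2=[C:3](c3ccccc3)[C@@:9]2([F:5])[F:4])cc1`, and how high is its barrier?

C9 carries the two fluorine atoms F4 and F5. C8 of the triple bond carries the bromophenyl ring, and C3 carries a plain phenyl ring. The bonds C9-C8 and C9-C3 form, and C8-C3 goes from a triple bond to a double bond as drawn. The drawn product holds a three-membered ring. As drawn, from left to right, this step is an addition of a singlet carbene to an alkyne (a cyclopropene forms).

The forecaster reasoned that the fluorine lone pairs would donate into the empty orbital of the carbene. That donation should make the carbene less hungry and should raise the barrier. The forecaster expected a central transition state because the carbene would have to give up that donation as the new bonds developed. Addition to the alkyne should also be hard, since its linear carbons would have to bend. The two aryl rings should make the alkyne a better partner for an electrophilic carbene. The forecaster inferred a barrier from these effects. The forecaster argued that positive character would sit more easily at C3 because bromine would be mildly withdrawing. C9 should therefore bond to C8 first, and C3 should close behind it. The forecaster expected all of this in one stage through one transition state.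

Now to the path, from the reactant end. Energies are given in electronic energy at B3LYP-D3(BJ)/def2-SVP in the gas phase, unless something else is named, and a barrier is counted from the complex of the two partners. By bond order is meant the Wiberg bond order in the IAO basis, by charge the IAO charge.

For the distances from C9 to C8 and C3, 3% into the stretch of the path in which the bonds change, the electronic energy at B3LYP-D3(BJ)/def2-SVP in the gas phase stands at 2.7 kcal/mol above the complex of the two partners; C9-C8 is 2.79 Å long (bond order 0.06), C9-C3 is 2.61 Å long (0.08).

Where does the transition state lie? The transition state lies at 34% of the stretch of the path in which the bonds change. The blind forecast that the transition state would be central does not hold: the two forming bonds have made 25% of their change in bond order at the transition state, on average: by that measure (under 40% early, over 60% late) it is early; where it lies on the way, in per cent of the stretch, is another measure.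

How high is that transition state? The calculation gives a 9.3 kcal/mol barrier in electronic energy above the complex of the two partners at ωB97M-V/def2-TZVP//B3LYP-D3(BJ)/def2-SVP in the gas phase. Beside it stands a 5.7 kcal/mol barrier in electronic energy above the complex of the two partners at B3LYP-D3(BJ)/def2-SVP in the gas phase. The blind forecast of 12.0 kcal/mol for the barrier in electronic energy above the complex of the two partners at B3LYP-D3(BJ)/def2-SVP in the gas phase was 6.3 kcal/mol too high.

Do C9-C8 and C9-C3 change together or one after the other? The blind forecast that C9-C8 would change before C9-C3 along the path does not hold: along the path C9-C3 changes before C9-C8. C9-C3 reaches half of its change at 44% of the stretch of the path in which the bonds change, and C9-C8 reaches half of its change at 65% of that stretch. As for the shape of the path, the blind forecast that the path would run in one stage holds: along the path the bonds change in one stage.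

Now C9-C8 and C9-C3 again: 51% into the stretch of the path in which the bonds change, the electronic energy at B3LYP-D3(BJ)/def2-SVP in the gas phase stands at 1.1 kcal/mol above the complex of the two partners; C9-C8 is 2.35 Å long (bond order 0.40), C9-C3 is 1.76 Å long (0.68).

At 51% of that stretch the path is not yet at its end: the energy there lies 53.7 kcal/mol above the minimum at the product end of the path. The step has a reaction energy in electronic energy between the minima at the two ends of the path at B3LYP-D3(BJ)/def2-SVP in the gas phase that comes to -52.6 kcal/mol.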